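`CS/[CH:1]=[CH:3]/[CH2:9][O:4][CH:6]=[CH2:2]`

C2-C1 has to be made and O4-C9 has to be broken in `CS/[CH:1]=[CH:3]/[CH2:9][O:4][CH:6]=[CH2:2]>>CS[C@H:1]([CH2:2][CH:6]=[O:4])[CH:3]=[CH2:9]`. As drawn, from left to right, this step is a Claisen-type [3,3]-sigmatropic rearrangement of an allyl vinyl or allyl aryl ether, sulfide or amine.

Take the reactant `[CH2:2]=[CH:6][O:4][CH2:9]/[CH:3]=[CH:1]/SC` atom by atom, along the chain of reacting atoms, which runs C2, C6, O4, C9, C3, C1. C2 is a methylene end, joined by a double bond to C6. C6 carries one hydrogen and is bonded to the ether oxygen O4. On its other side O4 is bonded to C9, a methylene carbon. C9 is joined to C3, and C3 is joined by a double bond to C1, drawn trans. C3 and C1 carry one hydrogen each. C1 also bears the one substituent of the chain: a sulfur atom that carries a methyl group. Every other reacting atom bears hydrogen alone, beyond its neighbours in the chain.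

The two ends of the chain are the atoms that meet: C2-C1 forms, between the methylene end and the carbon that bears sulfur. At the centre of the chain, O4-C9 breaks, and O4 stays on C6. The four bonds between these two sites change in the same step. C6-O4 rises to a double bond and C2-C6 drops to a single bond on one side of the chain. On the other side, C9-C3 rises to a double bond and C3-C1 drops to a single bond. The sulfur atom and its methyl group are among the spectators: no bond to either stands among those that change.

The product is `[CH2:9]=[CH:3][C@@H:1]([CH2:2][CH:6]=[O:4])SC`. It is an aldehyde, in which C6 carries O4 and one hydrogen, and C2 is a methylene carbon between C6 and C1. C1 now carries four different groups: its hydrogen, the sulfur with its methyl group, C2 with the aldehyde group, and a vinyl group made of C3 and the methylene end C9. The product is drawn with one configuration at C1, a stereocentre that the reactant lacks. At the saddle point the reacting atoms form a ring of six atoms, in a chair.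

How far a bond has come means the share that it has made of its change in Wiberg bond order between the path's two ends; energies are electronic, at B3LYP-D3(BJ)/def2-SVP, in the gas phase, counted from the minimum at the reactant end of the path. 27.2 kcal/mol up to the saddle point, -12.6 kcal/mol from end to end of the path. At the saddle point C2-C1 measures 2.38 Å (bond order 0.30) and O4-C9 measures 2.02 Å (bond order 0.36). The 2,117 steps of its class, computed alike, have a median of 44% for how far the two forming and breaking bonds have come at the saddle point, and eight of ten lie between 37% and 54%; here it is 46% on the mean: this step lies inside that span. These steps split at their median reaction energy, -16.3 kcal/mol: the more downhill half has its saddle points at a median of 41%, the other half at 46%: in this class the bonds have come less far at the saddle points of the more downhill steps; this step is of the less downhill half. Over 87 classes computed alike the classes' saddle points lie at a median of 27% in the most downhill third of the classes, by their median reaction energies (-107.9 kcal/mol to -31.5 kcal/mol), of 39% in the middle third and of 51% in the third at the uphill end (-9.5 kcal/mol to +39.7 kcal/mol); this step's class, at -16.3 kcal/mol, stands in the middle third; for related steps textbooks know this direction, the more downhill the earlier the saddle point, as the Hammond postulate. Within 10 points of the median of this step's class: there lie eight of ten or more of its steps, and so much a next step of the class has to allow for; less far the more downhill that next step is.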